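What did the forecaster have in front of it? Only the drawn structures, the list of bonds that change, and the method to be used; no energy, no length and no bond order of the saddle point was available to it. The reaction is `FC(F)(F)[C:3]#[N+:4][O-:5].O=C1CCC[CH:7]=[C:9]1Cl>>O=C1CCC[C@H:7]2[O:5][N:4]=[C:3](C(F)(F)F)[C@@:9]12Cl`, and partner A is `[O-:5][N+:4]#[C:3]C(F)(F)F`, which bears C3, N4 and O5, and partner B is `O=C1CCC[CH:7]=[C:9]1Cl`, which bears C7 and C9. Read off the drawing, C3-C9 forms and O5-C7 forms. The reacting atoms make a ring of five atoms.

How did the reasoning go from there? The forecaster reasoned that the trifluoromethyl group leaves the dipole poor in electrons. It reasoned that the carbonyl group and the chlorine do the same to the alkene, so that neither frontier pairing should be strong. The barrier was therefore expected toward the upper end of what such cycloadditions usually cost, counted from the complex. On the geometry, the forecaster argued that the carbon end of the dipole should bind more readily than the oxygen end, so that the carbon-carbon contact should be the shorter of the two. It thought that the carbonyl group makes C7 the electrophilic end and should pull the oxygen along somewhat. For the place of the saddle point on the path, the forecaster judged that it would lie midway, central.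

What has to be known first is the geometry. The optimised saddle point has a C3-C9 distance of 2.22 Å at the transition state. For this carbon-carbon contact, the forecast of 2.20 Å for C3-C9 came out 0.02 Å too short, which counts as a hit. The other new contact appears with an O5-C7 distance of 2.27 Å. The forecast of 2.45 Å for O5-C7 came out 0.18 Å too long.

Distances alone do not say how far bonding has come, and a measure is needed: by bond order is meant the Wiberg bond order in the IAO basis, by charge the IAO charge, at B3LYP-D3(BJ)/def2-SVP. On that measure C3-C9 has made 29% of its change in bond order at the transition state, and O5-C7 has made 26% of its change in bond order. For the pair as a whole, the two forming bonds have made 28% of their change in bond order on average. As to where the saddle point lies, the blind forecast that the transition state would be central does not hold: this is an early transition state.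

What do the frontier orbitals say about the two possible pairings? In the calculation, the gap from the HOMO of partner B to the LUMO of partner A at B3LYP-D3(BJ)/def2-SVP, 6.0 eV, is smaller than the gap from the HOMO of partner A to the LUMO of partner B at B3LYP-D3(BJ)/def2-SVP, 6.5 eV.

Next comes the cost of reaching this geometry, and a convention must be fixed for it: the level is M06-2X/def2-TZVP//B3LYP-D3(BJ)/def2-SVP in the gas phase and the energies are given in electronic energy with zero-point energy, unless something else is named; a barrier is counted from the complex of the two partners. What does it cost each partner to take the shape that it has at the saddle point? Between the two partners, the electronic distortion energy of partner B at B3LYP-D3(BJ)/def2-SVP in the gas phase, 5.8 kcal/mol, is smaller than that of partner A, 20.6 kcal/mol.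

How much does the height depend on the method? The answer is a spread of values: keeping the structures of the saddle point and of the minima on both sides as B3LYP-D3(BJ)/def2-SVP gave them, the barrier in electronic energy with zero-point energy above the complex of the two partners in the gas phase is 15.5 kcal/mol at B3LYP-D3(BJ)/def2-SVP, 17.2 kcal/mol at B3LYP/6-31G(d), 17.9 kcal/mol at M06-2X/6-31G(d), 15.9 kcal/mol at PBE0-D3(BJ)/def2-TZVP and 20.2 kcal/mol at M06-2X/def2-TZVP. Against the final entry of that series, the blind forecast of 15.0 kcal/mol for the barrier in electronic energy with zero-point energy above the complex of the two partners at M06-2X/def2-TZVP//B3LYP-D3(BJ)/def2-SVP in the gas phase came out 5.2 kcal/mol too low.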